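`C[C@@:4]1(C(F)(F)C(F)(F)F)[CH:9]=[CH:1][CH2:5]1`

A methyl group and a pentafluoroethyl group share one ring carbon, C4, in the step `C[C@@:4]1(C(F)(F)C(F)(F)F)[CH:9]=[CH:1][CH2:5]1>>C/[C:4](C(F)(F)C(F)(F)F)=[CH:9]\[CH:1]=[CH2:5]`. The step drawn here, read from left to right, is an electrocyclic ring opening of a cyclobutene.

What does the reactant hold? Its ring has four carbons: C4, C9, C1 and C5. C4 carries no hydrogen; beside its two ring bonds, to C9 and C5, it bears the two groups. The carbon of the pentafluoroethyl group that stands on C4 bears two fluorines, and the carbon beyond it bears three. C9 and C1 are joined by the ring's one double bond, and each bears one hydrogen. C5 is a methylene carbon that links C1 to C4 and closes the ring.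

Which bonds change? The ring bond C4-C5 breaks. C4-C9 rises to a double bond. C1-C5 rises to a double bond. C9-C1 drops to a single bond. These four changes belong to the same step, and no bond forms between atoms that were unconnected in the reactant.

What is new in the product, `[CH2:5]=[CH:1]/[CH:9]=[C:4](\C)C(F)(F)C(F)(F)F`? The ring is gone, and an open chain carries two double bonds, C4-C9 and C1-C5, linked through the single bond C9-C1. C4 now bears the methyl group, the pentafluoroethyl group and its double bond to C9, and C5 is a methylene end. As drawn, the methyl group and C1 stand on the same side of the C4-C9 double bond, with the pentafluoroethyl group on the other side.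

Gas phase, electronic energies, barriers from the reactant at its lowest located minimum; the geometries come from B3LYP-D3(BJ)/def2-SVP. From B3LYP/def2-SVP to B3LYP-D3(BJ)/def2-SVP this step's barrier goes from 38.9 kcal/mol to 38.8 kcal/mol: by -0.1 kcal/mol. Its class, 208 steps computed alike, has a median of -0.7 kcal/mol for that change, with eight of ten from -1.0 kcal/mol to +0.1 kcal/mol: this step lies inside that span. For a next step of this class computed alike: add the class's median to the barrier at B3LYP/def2-SVP and allow for 0.8 kcal/mol: so near the sum came to the barrier at B3LYP-D3(BJ)/def2-SVP in eight of ten or more of these steps. For this step too the sum came within the allowance: 38.2 kcal/mol, 0.6 kcal/mol from its barrier at B3LYP-D3(BJ)/def2-SVP.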